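`CC(=O)[C:3]([CH2:7][CH2:8][CH:9]=[CH2:4])=[CH2:2]`

An acetyl group sits on C3, and that carbon also holds the methylene C2 by a double bond and the methylene C7 by a single bond. From C7 the chain runs through C8 to C9, which is double-bonded to the end carbon C4. So the two double bonds are joined through C7 and C8, and the acetyl group stands on one of the reacting carbons. The step as drawn is `CC(=O)[C:3]([CH2:7][CH2:8][CH:9]=[CH2:4])=[CH2:2]>>CC(=O)[C:3](=[CH2:7])[CH2:2][CH2:4][CH:9]=[CH2:8]`. The step drawn here, read from left to right, is a Cope rearrangement. C4-C2 forms and C8-C7 breaks. C9-C8 and C7-C3 each rise to a double bond, while C4-C9 and C3-C2 each drop to a single bond.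

The forecaster reasoned that the two central carbons of the six-atom array would carry the most radical-like character. It expected the carbonyl group on C3 to delocalize that partial unpaired density and so to lower the barrier. It expected only a modest lowering against the unsubstituted diene because it pictured a strongly bond-coupled transition state. The forecaster reasoned that product and reactant were one and the same compound with the same bonding pattern. It concluded that the two sides should stand level in energy.

Now for the height of the climb. Unless something else is named, an energy here is an electronic energy at ωB97M-V/def2-TZVP on geometries from B3LYP-D3(BJ)/def2-SVP in the gas phase, and a barrier is counted from the reactant at its lowest located minimum. The calculation gives a 33.4 kcal/mol barrier in electronic energy above the reactant at its lowest located minimum at ωB97M-V/def2-TZVP//B3LYP-D3(BJ)/def2-SVP in the gas phase. The blind forecast of 31.0 kcal/mol for the barrier in electronic energy above the reactant at its lowest located minimum at ωB97M-V/def2-TZVP//B3LYP-D3(BJ)/def2-SVP in the gas phase lies 2.4 kcal/mol under the calculated value. At the saddle point the six reacting atoms form a ring in a chair shape.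

The same saddle point can be quoted in other kinds of energy. Zero-point energy brings a 33.4 kcal/mol barrier in electronic energy with zero-point energy above the reactant at its lowest located minimum at ωB97M-V/def2-TZVP//B3LYP-D3(BJ)/def2-SVP in the gas phase. The enthalpy of activation is the enthalpy difference between saddle point and reactant: electronic energy plus zero-point and thermal vibrational energy and the pressure-volume term. For this step that quantity appears as a 32.5 kcal/mol barrier in enthalpy above the reactant at its lowest located minimum at ωB97M-V/def2-TZVP//B3LYP-D3(BJ)/def2-SVP in the gas phase. Free energy brings a 35.5 kcal/mol barrier in free energy (harmonic, 1 atm) above the reactant at its lowest located minimum at ωB97M-V/def2-TZVP//B3LYP-D3(BJ)/def2-SVP in the gas phase. Going from electronic energy to free energy (harmonic, 1 atm) at B3LYP-D3(BJ)/def2-SVP in the gas phase raises the barrier, counted from the reactant at its lowest located minimum, by 2.1 kcal/mol. Treating the low modes after Grimme yields a 34.7 kcal/mol barrier in free energy (low modes after Grimme, 1 atm) above the reactant at its lowest located minimum at ωB97M-V/def2-TZVP//B3LYP-D3(BJ)/def2-SVP in the gas phase. The molar standard state appears in a 35.5 kcal/mol barrier in free energy (harmonic, 1 M) above the reactant at its lowest located minimum at ωB97M-V/def2-TZVP//B3LYP-D3(BJ)/def2-SVP in the gas phase. Grimme's treatment on that standard state yields a 34.7 kcal/mol barrier in free energy (low modes after Grimme, 1 M) above the reactant at its lowest located minimum at ωB97M-V/def2-TZVP//B3LYP-D3(BJ)/def2-SVP in the gas phase.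

Where does the count begin? The minimum at the reactant end of the path is a starting point of its own. That start carries a 33.4 kcal/mol barrier in electronic energy above the minimum at the reactant end of the path at ωB97M-V/def2-TZVP//B3LYP-D3(BJ)/def2-SVP in the gas phase.

Last comes where the step leads. The step has a reaction energy in electronic energy between the minima at the two ends of the path at ωB97M-V/def2-TZVP//B3LYP-D3(BJ)/def2-SVP in the gas phase that comes to 2.9 kcal/mol. The path also has a reaction energy in electronic energy between the minima at the two ends of the path at B3LYP-D3(BJ)/def2-SVP in the gas phase that comes to 2.8 kcal/mol. The two sides have a reaction energy in electronic energy between the separate, relaxed molecules of the two sides at ωB97M-V/def2-TZVP//B3LYP-D3(BJ)/def2-SVP in the gas phase that comes to 0.4 kcal/mol. The blind forecast of 0.0 kcal/mol for the reaction energy in electronic energy between the separate, relaxed molecules of the two sides at ωB97M-V/def2-TZVP//B3LYP-D3(BJ)/def2-SVP in the gas phase lies 0.4 kcal/mol under the calculated value and counts as a hit.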